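We begin with the ring of six reacting atoms at the saddle point of `CC(=O)/[CH:2]=[CH:1]/[CH:6]=[CH2:5].COC(=O)C[CH:8]=[O:4]>>COC(=O)C[C@@H:8]1[CH2:5][CH:6]=[CH:1][C@H:2](C(C)=O)[O:4]1`: C5, C6, C1, C2, O4 and C8. As drawn, from left to right, this step is a hetero-Diels-Alder reaction of a diene with a heterodienophile.

Let us read the drawing. In `[CH2:5]=[CH:6]/[CH:1]=[CH:2]/C(C)=O` the chain runs C2, C1, C6, C5, with the acetyl group on C2 and a methylene end at C5. In `COC(=O)C[CH:8]=[O:4]` the aldehyde carbon C8 carries O4 and a methylene group that leads to the ester group. Two bonds form, C5-C8 and C2-O4, so the drawn product `COC(=O)C[C@@H:8]1[CH2:5][CH:6]=[CH:1][C@H:2](C(C)=O)[O:4]1` holds a six-membered ring with one oxygen in it. C5-C6 drops to a single bond, C1-C2 drops to a single bond, C8-O4 drops to a single bond, and C6-C1 rises to a double bond. The saddle point is endo, with the acetyl carbonyl group s-cis to the reacting C1-C2 double bond.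

The saddle point and the minima on both sides are optimised at B3LYP-D3(BJ)/def2-SVP, and each other level we use is a single point on those structures. What does a change of level do to the climb over this one saddle point? How high is that climb at each level?

From here on, energies are given in electronic energy at B3LYP-D3(BJ)/def2-SVP in the gas phase and a barrier is counted from the separated molecules, unless something else is named. We start with the dispersion term of the geometry's own level: at B3LYP-D3(BJ)/def2-SVP, in electronic energy, the D3(BJ) dispersion term lowers the barrier, counted from the separated molecules, by 11.4 kcal/mol. Our next change of level keeps the basis set and replaces the functional: from B3LYP-D3(BJ)/def2-SVP to PBE0-D3(BJ)/def2-SVP//B3LYP-D3(BJ)/def2-SVP the barrier, counted from the separated molecules, falls by 1.5 kcal/mol; both barriers are in electronic energy in the gas phase. Our third change replaces both functional and basis set: from B3LYP-D3(BJ)/def2-SVP to ωB97M-V/def2-TZVP//B3LYP-D3(BJ)/def2-SVP the barrier, counted from the separated molecules, rises by 7.3 kcal/mol; both barriers are in electronic energy in the gas phase.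

Now the barriers themselves, in the same order. We write down a barrier of 16.4 kcal/mol at B3LYP-D3(BJ)/def2-SVP in the gas phase, in electronic energy, above the separated molecules as our reference. With the dispersion term removed, the board shows a barrier of 27.8 kcal/mol at B3LYP/def2-SVP//B3LYP-D3(BJ)/def2-SVP in the gas phase, in electronic energy, above the separated molecules. Beside it we write a barrier of 14.9 kcal/mol at PBE0-D3(BJ)/def2-SVP//B3LYP-D3(BJ)/def2-SVP in the gas phase, in electronic energy, above the separated molecules. The third entry is a barrier of 23.7 kcal/mol at ωB97M-V/def2-TZVP//B3LYP-D3(BJ)/def2-SVP in the gas phase, in electronic energy, above the separated molecules.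

Now the other end of the path, where the product stands against the separated molecules. Our list opens with a -26.7 kcal/mol reaction energy at B3LYP-D3(BJ)/def2-SVP in the gas phase, in electronic energy, between the separate, relaxed molecules of the two sides. Beside it stands a -17.7 kcal/mol reaction energy at B3LYP/def2-SVP//B3LYP-D3(BJ)/def2-SVP in the gas phase, in electronic energy, between the separate, relaxed molecules of the two sides. Then comes a -35.1 kcal/mol reaction energy at PBE0-D3(BJ)/def2-SVP//B3LYP-D3(BJ)/def2-SVP in the gas phase, in electronic energy, between the separate, relaxed molecules of the two sides. The list ends with a -27.7 kcal/mol reaction energy at ωB97M-V/def2-TZVP//B3LYP-D3(BJ)/def2-SVP in the gas phase, in electronic energy, between the separate, relaxed molecules of the two sides.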